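Start with the groups on the reacting atoms, as the drawing gives them: `CO[C:1](=[CH2:7])/[CH:9]=[CH:3]/COC/[CH:8]=[CH:4]/C(F)(F)F>>CO[C:1]1=[CH:9][C@H:3]2COC[C@@H:8]2[C@@H:4](C(F)(F)F)[CH2:7]1`. A single molecule on the left holds everything. C1 carries a methoxy group and is joined by its double bond to C7, a bare methylene end with two hydrogens and no substituent. C1 is also joined by a single bond to C9, which carries one hydrogen, and C9 is doubly bonded to C3. C3 has one hydrogen and the start of the tether, a methylene group attached to the ether oxygen. A second methylene group, also on that oxygen, links it to C8, which has one hydrogen and is doubly bonded to C4. C4 carries one hydrogen and the trifluoromethyl group. Seen from the reacting atoms, the methoxy group sits on an inner carbon of the four-carbon chain from C7 to C3, the tether joins C3 to C8, and the trifluoromethyl group sits on the alkene carbon that is not attached to the tether.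

As drawn, from left to right, this step is an intramolecular Diels-Alder reaction.

Two bonds form in this step. C7-C4 forms between the methylene end and the carbon bearing the trifluoromethyl group. C3-C8 forms between the two carbons that carry the tether. Around these new bonds the double bonds shift. C7-C1 drops to a single bond, C9-C3 drops to a single bond, and C4-C8 drops to a single bond. C1-C9 rises to a double bond. The methoxy group stays on C1, and in the product it belongs to an enol ether, with its double bond running from C1 to C9.

The product has two rings that share the new C3-C8 bond. The six-membered carbon ring runs through C1, C9, C3, C8, C4 and C7. The five-membered ring runs through C3, a methylene group, the ether oxygen, the other methylene group and C8. The trifluoromethyl group stays on C4, now a ring carbon between C7 and C8. C3, C8 and C4 are stereocentres in the product, each with one hydrogen, and the drawing defines their configuration. Nothing leaves the molecule: both sides of the arrow hold the same atoms. The transition state on this path has the trans shape.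

A bond's progress is the share made of its change in Wiberg bond order from end to end of the path; the energies, electronic, in the gas phase, at B3LYP-D3(BJ)/def2-SVP, count from the minimum at the reactant end of the path. 18.4 kcal/mol up to the saddle point, -31.9 kcal/mol from end to end of the path. At the saddle point C7-C4 measures 2.32 Å (bond order 0.34) and C3-C8 measures 2.15 Å (bond order 0.36). At the saddle point the two forming bonds have come 36% of their way on the mean; its class, 166 steps computed alike, has a median of 35%, with eight of ten from 33% to 38%: this step lies inside that span. These steps split at their median reaction energy, -36.3 kcal/mol: the more downhill half has its saddle points at a median of 34%, the other half at 37%: in this class the bonds have come less far at the saddle points of the more downhill steps; this step is of the less downhill half. From class to class: of the 87 classes computed alike, the third whose median reaction energies are the most downhill (-107.9 kcal/mol to -31.5 kcal/mol) has its classes' saddle points at a median of 27%, the middle third 39%, the third at the uphill end (-9.5 kcal/mol to +39.7 kcal/mol) 51%; this step's class, at -36.3 kcal/mol, is of the first third; for related steps textbooks know this direction, the more downhill the earlier the saddle point, as the Hammond postulate.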